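Question: what has to change when `C=C(C)NC(=O)ON` turns into `CC1(CON)NC1=O` in one step, what does the saddle point look like, and how high is the barrier?

Begin with the groups on the reacting atoms, using the labels of `C[C:1](N[C:4](=O)[O:6]N)=[CH2:9]>>C[C:1]1([CH2:9][O:6]N)N[C:4]1=O`. C1 carries a methyl group, the ring-to-be nitrogen and a double bond to the methylene carbon C9. C4 is a carbonyl carbon bonded to that same nitrogen and to O6. O6 carries an amino group. In the product C1, the nitrogen and C4 make up a ring of three atoms, with the carbonyl oxygen still on C4, and the aminooxy group stands on C9.

Setting the two drawings side by side gives the list of changes. C4-C1 forms. C9-O6 forms. C4-O6 breaks. C1-C9 drops to a single bond. The reacting atoms C1, C9, O6 and C4 form a ring of four atoms at the transition state, and the nitrogen that joins C1 to C4 stays bonded to both.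

What would one expect from the drawings alone? The forecaster reasoned that a three-membered ring holding an amide carbonyl should lie high in energy, so that the barrier would have to reach at least that height. It reasoned that O6 has a long distance to cover between C4 and C9, and that the four-centre arrangement should be cramped. The forecaster thought the amino group would make O6 something of a leaving group, but it judged that C4 without O6 would be a poor partner for C1. The forecaster pictured O6 as having to leave C4 to be able to reach C9. It therefore expected C4-O6 to be stretched well beyond a normal bond and C9-O6 to be still long, with the cleavage expected to be the further advanced of the two.

Now the geometry of the saddle point. The calculation gives C4-C1 measuring 1.65 Å at the transition state. For the two bonds to oxygen, C9-O6 at the transition state, 1.92 Å, is longer than C4-O6, 1.70 Å. On the forming one, the blind forecast of 2.15 Å for C9-O6 at the transition state came out 0.23 Å too long. On the breaking one, the forecast of 1.95 Å for C4-O6 came out 0.25 Å too long.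

How far has each bond come? A note on terms: bond orders are Wiberg bond orders in the IAO basis and charges are IAO charges, at B3LYP-D3(BJ)/def2-SVP on the data set's geometries. The calculation finds that C4-C1 has made 63% of its change in bond order at the transition state, and C9-O6 has made 44% of its change in bond order. For the breaking bond, C4-O6 has made 48% of its change in bond order. The former double bond shows a bond order of 1.26 for C1-C9. Of the two forming bonds, C4-C1 is further along than C9-O6 at the transition state. On cleavage against the new bond to oxygen: the blind forecast that C4-O6 would be further along than C9-O6 at the transition state stays open: the calculation does not settle it. Over the whole set, the three forming and breaking bonds have made 52% of their change in bond order on average at the transition state, and the saddle point is central.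

Where does the charge sit in the four-membered ring? The calculation gives 0.51 e on C4 at the transition state and -0.30 e on O6.

Only now the energies. The convention: what follows is electronic energy at B3LYP-D3/TZVP in the gas phase wherever nothing else is named, with each barrier counted from the reactant as the data set optimised it on its own. The energies are the RGD1 data set's own, at B3LYP-D3/TZVP; the set assigned the saddle point to this reaction with a trained classifier and reports no path followed from it at a DFT level; bond orders and charges are ours, at B3LYP-D3(BJ)/def2-SVP on the data set's geometries. The calculation gives a 91.1 kcal/mol barrier in electronic energy at B3LYP-D3/TZVP in the gas phase (above the reactant as the data set optimised it on its own). On this number, the blind forecast of 56.0 kcal/mol for the barrier in electronic energy at B3LYP-D3/TZVP in the gas phase (above the reactant as the data set optimised it on its own) came out 35.1 kcal/mol too low. Comparing the two sides, the calculation gives a reaction energy of 44.9 kcal/mol in electronic energy at B3LYP-D3/TZVP in the gas phase (between the molecules of the two sides, each as the data set optimised it on its own). For the way back it gives a reverse barrier of 46.2 kcal/mol in electronic energy at B3LYP-D3/TZVP in the gas phase (above the product as the data set optimised it on its own).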